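We have two bonds on the board, one to make and one to break, and we read them off the reaction as drawn: `CC[c:9]1[cH:8][cH:7][c:2]([O:6][CH2:4]/[CH:11]=[CH:12]/C)[cH:13][cH:5]1>>CC[C:9]1=[CH:8][C@@H:7]([C@H:12](C)[CH:11]=[CH2:4])[C:2](=[O:6])[CH:13]=[CH:5]1`. C7-C12 forms, and O6-C4 breaks. Let us place those atoms. C7 is a ring carbon bearing hydrogen, bonded to C2, and C2 carries O6. C4 is the methylene carbon on that oxygen, and the chain runs on through C11 to C12, which bears the methyl group. The ethyl group stays on C9 throughout. On the product side, C2-O6 rises to a double bond, C4-C11 rises to a double bond, and C11-C12 drops to a single bond. As drawn, from left to right, this step is a Claisen-type [3,3]-sigmatropic rearrangement of an allyl vinyl or allyl aryl ether, sulfide or amine.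

At the saddle point the ring of reacting atoms runs through C7, C2, O6, C4, C11 and C12. The optimised structure is a chair: these six atoms lie roughly as in the chair form of cyclohexane, not as in its boat form. That saddle point and the minima on both sides are optimised at B3LYP-D3(BJ)/def2-SVP in gas phase, and each of the other levels is a single point on those geometries. The level is B3LYP-D3(BJ)/def2-SVP in the gas phase, the energies are given in electronic energy and a barrier is counted from the reactant at its lowest located minimum, unless something else is named.

How high is the barrier, and how far does the number differ from one level to another? We take the shifts before the barriers. We begin with a change of basis set and of the dispersion term: in electronic energy in the gas phase, the change from B3LYP-D3(BJ)/def2-SVP to B3LYP/6-31G(d)//B3LYP-D3(BJ)/def2-SVP raises the barrier, counted from the reactant at its lowest located minimum, by 3.1 kcal/mol. Next, on that same basis set, in electronic energy in the gas phase, the change from B3LYP-D3(BJ)/def2-SVP to B3LYP-D3(BJ)/6-31G(d)//B3LYP-D3(BJ)/def2-SVP lowers the barrier, counted from the reactant at its lowest located minimum, by 1.8 kcal/mol. Then we turn to another functional, in electronic energy in the gas phase, the change from B3LYP-D3(BJ)/def2-SVP to M06-2X/6-311+G(d,p)//B3LYP-D3(BJ)/def2-SVP raises the barrier, counted from the reactant at its lowest located minimum, by 5.6 kcal/mol. With a second basis set on that name, in electronic energy in the gas phase, the change from B3LYP-D3(BJ)/def2-SVP to M06-2X/6-31G(d)//B3LYP-D3(BJ)/def2-SVP raises the barrier, counted from the reactant at its lowest located minimum, by 8.0 kcal/mol. The remaining name on the board brings a third functional, and in electronic energy in the gas phase, the change from B3LYP-D3(BJ)/def2-SVP to ωB97X-D/def2-SVP//B3LYP-D3(BJ)/def2-SVP raises the barrier, counted from the reactant at its lowest located minimum, by 8.0 kcal/mol.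

Now for the barriers themselves, level by level: on the geometries optimised at B3LYP-D3(BJ)/def2-SVP, the saddle point's and those of the minima on both sides, the barrier in electronic energy above the reactant at its lowest located minimum in the gas phase comes to 33.9 kcal/mol at B3LYP-D3(BJ)/def2-SVP, 37.0 kcal/mol at B3LYP/6-31G(d), 32.1 kcal/mol at B3LYP-D3(BJ)/6-31G(d), 39.5 kcal/mol at M06-2X/6-311+G(d,p), 41.9 kcal/mol at M06-2X/6-31G(d) and 41.9 kcal/mol at ωB97X-D/def2-SVP.

What does the step come to from end to end? We start from a reaction energy that comes to 12.8 kcal/mol between the reactant and the product, each at its lowest located minimum, in electronic energy at B3LYP-D3(BJ)/def2-SVP in the gas phase. Next on the board stand a reaction energy that comes to 15.7 kcal/mol between the reactant and the product, each at its lowest located minimum, in electronic energy at B3LYP/6-31G(d)//B3LYP-D3(BJ)/def2-SVP in the gas phase and a reaction energy that comes to 11.8 kcal/mol between the reactant and the product, each at its lowest located minimum, in electronic energy at B3LYP-D3(BJ)/6-31G(d)//B3LYP-D3(BJ)/def2-SVP in the gas phase. Then come a reaction energy that comes to 11.9 kcal/mol between the reactant and the product, each at its lowest located minimum, in electronic energy at M06-2X/6-311+G(d,p)//B3LYP-D3(BJ)/def2-SVP in the gas phase and a reaction energy that comes to 14.1 kcal/mol between the reactant and the product, each at its lowest located minimum, in electronic energy at M06-2X/6-31G(d)//B3LYP-D3(BJ)/def2-SVP in the gas phase. The row ends with a reaction energy that comes to 11.7 kcal/mol between the reactant and the product, each at its lowest located minimum, in electronic energy at ωB97X-D/def2-SVP//B3LYP-D3(BJ)/def2-SVP in the gas phase.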